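What was the forecaster's first thought on seeing `CC(=O)[C:5]#[N+:2][N-:8]C.FC(F)[C:3]#[CH:4]>>CC(=O)[c:5]1[n:2][n:8](C)[c:3](C(F)F)[cH:4]1`? The forecaster thought of a very reactive dipole adding across a triple bond.

The step drawn here, read from left to right, is a 1,3-dipolar cycloaddition of a nitrile imine to an alkyne.

Partner A is `C[N-:8][N+:2]#[C:5]C(C)=O`, which bears N2, C5 and N8, and partner B is `[CH:4]#[C:3]C(F)F`, which bears C3 and C4.

Read the drawing with me before you go on. The acetyl group sits on C5, the methyl group sits on N8, the difluoromethyl group sits on C3, and C4 carries the hydrogen. Two bonds form, C5-C4 and N8-C3, and a five-membered ring closes through N2.

Now put yourself where the forecaster stood, with the structures and nothing else. How high should the barrier be? The forecaster reasoned that the acetyl group would pull electron density out of partner A and lower its reactivity somewhat. It reasoned that the methyl group on N8 would push back. The difluoromethyl group should make partner B electron-poor, and that should help the filled orbital of partner A interact with the empty orbital of partner B. The forecaster judged that this match would be only weakly polarized. It expected a barrier somewhat below that of an unactivated pair.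

And what should the transition state look like? The forecaster concluded that it should come early because partner A would be reactive and the reaction should be strongly exothermic. Both forming bonds should still be long at that point. The forecaster argued that C4 would carry the largest frontier orbital coefficient of partner B. It expected C5-C4 to be the more advanced bond and N8-C3 to stay clearly the longer one.

Now to the calculation, with one convention to settle at the outset: unless the sentence names something else, read every energy as electronic energy with zero-point energy at B3LYP-D3(BJ)/def2-TZVP on geometries from B3LYP-D3(BJ)/def2-SVP in the gas phase and every barrier as measured from the separated molecules. Start from the two ends of the path, where you find a reaction energy that comes to -103.3 kcal/mol in electronic energy with zero-point energy between the separate, relaxed molecules of the two sides at B3LYP-D3(BJ)/def2-TZVP//B3LYP-D3(BJ)/def2-SVP in the gas phase.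

How high is the climb between those ends? The computed saddle point gives a barrier that comes to 2.4 kcal/mol in electronic energy with zero-point energy above the separated molecules at B3LYP-D3(BJ)/def2-TZVP//B3LYP-D3(BJ)/def2-SVP in the gas phase. The blind forecast of 12.0 kcal/mol for the barrier in electronic energy with zero-point energy above the separated molecules at B3LYP-D3(BJ)/def2-TZVP//B3LYP-D3(BJ)/def2-SVP in the gas phase was 9.6 kcal/mol too high.

What does reaching that point cost each partner? Here is the comparison: the electronic distortion energy of partner B at B3LYP-D3(BJ)/def2-SVP in the gas phase, 2.3 kcal/mol, is smaller than that of partner A, 10.9 kcal/mol. Against that cost stands an electronic interaction energy of -15.3 kcal/mol between the two distorted partners at the transition state at B3LYP-D3(BJ)/def2-SVP in the gas phase.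

Next, the motion across the saddle point. The path has a single stage, with a single imaginary frequency of 299i cm-1. Within that mode, of the stretching of the two forming bonds in the imaginary mode, C5-C4 makes up 83%.

Take the carbon-carbon bond now, and compare a C5-C4 distance of 1.42 Å at the product end of the path with a C5-C4 distance of 2.27 Å at the transition state. The forecast of 2.20 Å for C5-C4 was 0.07 Å too short, which counts as a hit.

Then go to the other new bond, where an N8-C3 distance of 1.37 Å at the product end of the path stands beside an N8-C3 distance of 2.57 Å at the transition state. The forecast of 2.50 Å for N8-C3 was 0.07 Å too short, which counts as a hit.

Distances are one ruler, and bond orders are another. For those, the bond orders are of Wiberg's kind, in the IAO basis, at B3LYP-D3(BJ)/def2-SVP. The optimised structure has a C5-C4 bond order of 0.20 at the transition state and an N8-C3 bond order of 0.12. The bonds of the starting frame show an N2-N8 bond order of 1.54, a C5-N2 bond order of 1.99 and a C4-C3 bond order of 2.68.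

How far along is each new bond, then? C5-C4 has covered 15% of the way to its product bond order, and N8-C3 has covered 9% of the way to its product bond order. On average the two forming bonds stand at 12% of their change in bond order. The blind forecast that the transition state would be early holds: this is an early transition state.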